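`COc1cccc([C:4]2=[CH:5][CH:6]=[CH:2][C@@H:7]2[SiH3:8])c1`

Bonds to make and break: Si8-C4 has to form and Si8-C7 has to break in `COc1cccc([C:4]2=[CH:5][CH:6]=[CH:2][C@@H:7]2[SiH3:8])c1>>COc1cccc([C@@:4]2([SiH3:8])[CH:5]=[CH:6][CH:2]=[CH:7]2)c1`.

Left side first. It is a five-membered carbon ring, a cyclopentadiene, and going round it gives C4, C5, C6, C2, C7 and back to C4. C7 is the one saturated ring carbon and carries a hydrogen and the silyl group. C4 is its direct neighbour in the ring and carries the methoxyphenyl ring, with the methoxy group meta to the point of attachment. C5, C6 and C2 carry one hydrogen each. The double bonds as drawn are C4-C5 and C6-C2, and C5-C6 is the single bond between them.

Right side now. The five ring carbons are the same and the methoxyphenyl ring still stands on C4, but silicon stands on C4 as well. So the silyl group has gone one position along the ring, onto the neighbouring carbon that bears the aryl group. C4 is now the saturated ring carbon, with four single bonds: to the aryl carbon, to silicon, to C5 and to C7. C7 keeps its hydrogen and is now an alkene carbon.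

The bookkeeping in the ring runs from there. C4 has no valence left for a double bond, so C4-C5 drops to a single bond. C7 has given up silicon, and C7-C2 rises to a double bond. C6-C2 drops to a single bond, and C5-C6 rises to a double bond. That makes one bond formed, one broken and four ring bonds changing order. Both sides are ring dienes with two double bonds, in different positions. The methoxyphenyl ring and the hydrogens stay where they are.

No structure was relaxed in a solvent: each number there rests on single points at the gas-phase geometries and is set against the gas phase; energies are electronic, at B3LYP-D3(BJ)/def2-SVP, the barrier counted from the minimum at the reactant end of the path; 0.5 kcal/mol or less counts as about the same.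

Passage of the silyl group from C7 to C4 has a barrier of 17.0 kcal/mol in the gas phase.

For acetonitrile, the conductor-like model raises the barrier by 0.1 kcal/mol; SMD raises it by 0.2 kcal/mol: both count as about the same as in the gas phase.

For toluene, the conductor-like model leaves the barrier unchanged to the tenth of a kcal/mol; SMD raises it by 0.2 kcal/mol: both count as about the same as in the gas phase.

Between the two solvents in the conductor-like model the barrier differs by 0.1 kcal/mol, which counts as about the same.

By charge is meant the IAO charge.

The labelled atoms are the ring carbons C2, C4, C5, C6 and C7 and the silicon Si8 of the silyl group, and the bonds changing at them are Si8-C4, Si8-C7, C7-C2, C5-C6, C4-C5 and C6-C2.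

Signs aside, the labelled atoms bear about as much charge at the transition state as at the reactant end of the path.

Of every 100 steps computed alike whose labelled atoms bear about as much charge, signs aside, at the transition state, acetonitrile in the conductor-like model lowers the barrier in 46, leaves it about the same in 36 and raises it in 18: this step is one of the 36 with about the same barrier; in SMD acetonitrile leaves this step's barrier about the same.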